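In `[CH3:9][OH:1].FC(F)[C:4](C1CCC1)=[O:3]>>[CH2:9]=[O:1].FC(F)[C@H:4](C1CCC1)[OH:3]` the carbonyl carbon C4 of the ketone carries a difluoromethyl group and a cyclobutyl group, while the alcohol is methanol, with C9 bearing H9 and two further hydrogens and O1 bearing H1. As drawn, from left to right, this step is an uncatalysed transfer of two hydrogens from an alcohol to a carbonyl group. The ketone is `[O:3]=[C:4](C(F)F)C1CCC1`, and its carbonyl oxygen O3 carries no hydrogen. The carbon of the difluoromethyl group is bonded to C4 and holds two fluorines and one hydrogen. The cyclobutyl group is a ring of four carbons. Methanol, `[CH3:9][OH:1]`, supplies both hydrogens from neighbouring atoms, H9 from carbon and H1 from oxygen. The H9-C9 bond and the O1-H1 bond break. The new bonds are H9-C4, from hydrogen to carbon, and H1-O3, from hydrogen to oxygen. C9-O1 rises to a double bond, and C4-O3 drops to a single bond. The products are formaldehyde, `[CH2:9]=[O:1]`, and the new alcohol, `[OH:3][C@H:4](C(F)F)C1CCC1`, in which C4 now bears the former H9 and O3 now bears the former H1. With four different groups on it, C4 is drawn as a stereocentre of one fixed configuration. One level throughout, B3LYP-D3(BJ)/def2-SVP, gas phase, geometries and harmonic frequencies included; in this class two molecules meet at the saddle point; each barrier is taken from the separated molecules. At absolute zero the vibrations still hold energy, the zero-point energy; its change up to the saddle point corrects the electronic barrier. A correction of -2.6 kcal/mol leads from this step's barrier of 19.3 kcal/mol in electronic energy to 16.7 kcal/mol with zero-point energy. 131 of this class's steps give a median correction of -2.4 kcal/mol; their middle four fifths span -2.9 kcal/mol to -2.0 kcal/mol; the step told here lies inside that range. The rule to carry over: electronic barrier less 2.4 kcal/mol gives the barrier with zero-point energy, within 0.5 kcal/mol for at least four in five counted steps. The rule's answer for this step is 16.9 kcal/mol, the calculated barrier 16.7 kcal/mol; they part by 0.2 kcal/mol: inside the margin. This step's electronic barrier is better taken from ωB97M-V/def2-TZVP, which on the same geometries gives 28.8 kcal/mol.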